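The bonds come first, so we write the step out on the board: `O(C[C@@]12[C@@H](C(O)=O)[CH:6][C@H](O2)C=C1)C(C)=O.O=C([CH:3]=[CH2:8])OC>>[CH2:8]([C@H:6]1[C@H](C(=O)O)[C@@]2(COC(C)=O)O[C@@H]1C=C2)[CH:3]C(OC)=O`. One bond forms, C6-C8, and nothing is marked as breaking. C8-C3 drops to a single bond. The step is an addition of a carbon radical to an alkene with an acceptor group.

Now we look at what surrounds the reacting atoms. The substrate is a six-membered carbon ring spanned by an oxygen bridge, and the ring also holds a carbon-carbon double bond. C6 carries one hydrogen and the unpaired electron. Its two neighbours are the ring carbon with the carboxylic acid group and the bridgehead carbon with the bridging oxygen. The other bridgehead carbon bears the acetoxymethyl group. On the methyl acrylate, C8 is the methylene end and C3 carries the ester group. In the product, the unpaired electron stands on C3.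

So we have some questions for the board. How close are C6 and C8 at the saddle? How long is C8-C3 there? How high does the barrier lie, and where does the step finish?

The transition state shows C6-C8 of length 2.31 Å at the saddle point and a C8-C3 distance of 1.35 Å at the saddle point. Beside these we set a C8-C3 distance of 1.32 Å at the reactant end of the path, a C8-C3 distance of 1.48 Å at the path's product end and a C6-C8 distance of 1.54 Å at the end of the path.

Now for the energies: values are gas-phase electronic energy, measured from the partners' complex. The source of geometries and energies is OrbMol v2, which is a neural network potential. The calculation gives a 3.6 kcal/mol barrier. For the finish of the step, we write down a reaction energy of -29.1 kcal/mol from the first minimum to the last. The barrier is counted from a single conformer and arrangement of the partners, and a lower one may exist. The potential approximates ωB97M-V/def2-TZVPD.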